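As drawn, `C/[N:1]=[CH:5]/[C:2](OC(F)(F)F)=[N+:9]=[N-:8]>>C[n:1]1[cH:5][c:2](OC(F)(F)F)[n:9][n:8]1`, the reacting atoms bear a methyl group on N1, a hydrogen on C5 and a trifluoromethoxy group on C2, while N9 and N8 carry no substituent. As drawn, from left to right, this step is a ring closure of an alpha-diazoimine to a 1,2,3-triazole. The reactant is an open chain of five heavy atoms, with N1 and N8 as its two ends. N1, the imine nitrogen, holds the methyl group and is double-bonded to C5. C5 is joined by a single bond to C2. C2 is the carbon of the diazo group: besides C5, it holds the oxygen of the trifluoromethoxy group, and it is double-bonded to N9. N9 carries the formal positive charge and is double-bonded in turn to the terminal nitrogen N8, which carries the formal negative charge. The two ends of the chain share no bond in the reactant. One bond must form: N1-N8 is the new bond, and it closes the chain on itself. No bond breaks, and the methyl group, the hydrogen and the trifluoromethoxy group all stay on their atoms. Within the chain, C5-C2 gains double-bond character, and N1-C5 and C2-N9 each drop to a single bond when the product is drawn with localised bonds. N9-N8 stays between the same two nitrogens and becomes a ring bond. The product, `C[n:1]1[cH:5][c:2](OC(F)(F)F)[n:9][n:8]1`, holds a new five-membered ring of N1, C5, C2, N9 and N8, with N1 bonded to both C5 and N8 and with no formal charge left on N9 or N8. Both barriers are electronic energies in the gas phase, counted from the reactant at its lowest located minimum, on geometries from B3LYP-D3(BJ)/def2-SVP. Between B3LYP/def2-SVP and B3LYP-D3(BJ)/def2-SVP this step's barrier moves by -0.5 kcal/mol: from 6.2 kcal/mol to 5.7 kcal/mol. The class's own record, 65 steps computed alike: a median move of -0.6 kcal/mol, eight of ten from -1.0 kcal/mol to +0.2 kcal/mol: this step lies inside that span. The barrier at B3LYP/def2-SVP with the class's median added came within 0.8 kcal/mol of the barrier at B3LYP-D3(BJ)/def2-SVP in eight of ten or more of these steps: allow for as much on a next step of the class. For this step the sum is 5.6 kcal/mol and the barrier at B3LYP-D3(BJ)/def2-SVP 5.7 kcal/mol: 0.1 kcal/mol apart, within the allowance; without the median added the miss is 0.5 kcal/mol; this step is itself among the 65 steps counted.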